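Which bonds change in `CC(=O)[N-:8]/[N+:9](C)=[N:3]/C.C[Se][CH:4]=[CH2:2]>>C[Se][C@@H:4]1[N:8](C(C)=O)[N:9](C)[N:3](C)[CH2:2]1`, and what is the barrier of this step?

The bonds to be made are these: N3-C2 forms between the methyl-bearing end of the nitrogen chain and the methylene end of the alkene, and N8-C4 forms between the acetyl-bearing nitrogen and the alkene carbon that carries selenium. Nothing breaks outright: N3-N9 drops to a single bond, and C2-C4 drops to a single bond. As drawn, from left to right, this step is a 1,3-dipolar cycloaddition of an azimine to an alkene.

The azimine is a chain of three nitrogens. N8 bears the acetyl group and the formal negative charge. N9, the middle atom, bears a methyl group and the formal positive charge, and it is double-bonded to N3, which bears the other methyl group. In the alkene, C4 carries one hydrogen and the methylseleno group, and C2 is a methylene end. The product holds a new saturated ring of five atoms, three nitrogens and two carbons, with both formal charges gone; C4 is now a stereocentre.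

One level throughout, B3LYP-D3(BJ)/def2-SVP, gas phase, geometries and harmonic frequencies included; in this class two molecules meet at the saddle point; each barrier is taken from the separated molecules. The energy that vibrations keep at absolute zero, the zero-point energy, differs between starting point and saddle point: that difference is added to the electronic barrier. This step's barrier: 5.7 kcal/mol in electronic energy, 7.2 kcal/mol with zero-point energy; the correction is +1.5 kcal/mol. +1.6 kcal/mol is the median correction over 198 of the class's steps, and +1.2 kcal/mol to +2.0 kcal/mol holds four in five of them; the step told here lies inside that range. Adding 1.6 kcal/mol to the electronic barrier of each of these steps gave the one with zero-point energy to within 0.4 kcal/mol in at least four cases in five: the margin to keep. Here: 7.3 kcal/mol by the sum, 7.2 kcal/mol by the calculation: 0.1 kcal/mol apart, inside the margin. The path computed for this step runs through the exo saddle point. This step's electronic barrier is better taken from ωB97M-V/def2-TZVP, which on the same geometries gives 13.6 kcal/mol.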